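`C[C:6](C)=[S+:3][O-:8].c1ccc([C:1]#[CH:9])nc1>>C[C:6]1(C)[S:3][O:8][C:1](c2ccccn2)=[CH:9]1`

`C[C:6](C)=[S+:3][O-:8].C[C:1]#[CH:9]>>C[C:6]1(C)[S:3][O:8][C:1](C)=[CH:9]1`

As drawn, from left to right, either reaction is a 1,3-dipolar cycloaddition of a sulfine (a thiocarbonyl oxide) to an alkyne.

The single change sits on C1: the 2-pyridyl member has a pyridine ring there, attached through the ring carbon next to the nitrogen, and the methyl member has a methyl group. That group stands directly on a reacting atom, one that picks up a new bond. Everything else in the drawing is shared. One partner in each member is the same sulfine: C6 carries two methyl groups and is double-bonded to S3, which bears a positive charge, and S3 holds O8, which bears a negative charge. The other partner is a terminal alkyne, with C1 triple-bonded to C9 and one hydrogen on C9. In each member the two ends of the sulfine meet the two ends of the alkyne: C6-C9 forms and O8-C1 forms. Nothing breaks as drawn. C6-S3 drops to a single bond, and C9-C1 drops to a double bond. Each product is a neutral ring of five atoms, running C6, S3, O8, C1, C9 and back to C6. The two methyl groups from the sulfine stay on C6, the hydrogen stays on C9, and the group that differs stays on C1, now a ring carbon of the double bond, bonded to O8.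

Two barriers that lie 1.0 kcal/mol or less apart count as too close to call; the numbers compared are barriers at B3LYP-D3(BJ)/def2-SVP in the gas phase; either member's barrier starts from the separated molecules; the geometries come from B3LYP-D3(BJ)/def2-SVP for both kinds of energy, the harmonic frequencies from the same level; 298.15 K and 1 atm, ideal gas, are the conditions of the free energies; two freely moving molecules have become one body at the saddle point, which trades translation and rotation for vibration, and the free energy counts this trade where the electronic energy does not.

In electronic energy the calculation gives 12.7 kcal/mol for the 2-pyridyl member and 14.2 kcal/mol for the methyl member; the 2-pyridyl member's is the lower by 1.5 kcal/mol.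

In free energy one finds a barrier of 25.9 kcal/mol for the 2-pyridyl member and of 27.2 kcal/mol for the methyl member; the 2-pyridyl member's is the lower by 1.3 kcal/mol.

The barriers move by +13.2 kcal/mol for the 2-pyridyl member and by +13.0 kcal/mol for the methyl member between electronic energy and free energy: the gap (the methyl member's barrier less the 2-pyridyl member's) goes from +1.5 kcal/mol to +1.3 kcal/mol and so moves by 0.2 kcal/mol.

Over 562 counted pairs, made of 457 reactions of this class, a barrier's move has a median size of 13.5 kcal/mol, a gap's move one of 0.4 kcal/mol, and eight of ten gaps move by no more than 0.7 kcal/mol; 276 of the pairs have a gap that is called in electronic energy: in free energy the order is kept in 221 of these, turned round in none and too close to call in 55; this pair is among those counted.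

With a further pair of the class in view, the estimate of the gap in free energy is the gap in electronic energy, to within 0.7 kcal/mol in eight cases of ten; a barrier by itself moves by 13.5 kcal/mol in the median, at least twice as far as a gap (0.4 kcal/mol); these numbers are on the change of the kind of energy alone, not on how true the harmonic treatment is.

With 0.2 kcal/mol, the move of this pair's gap lies within the allowance of 0.7 kcal/mol; the 2-pyridyl member has the lower barrier in electronic energy and in free energy alike: the order holds.

How often such an estimate holds was counted on some computed cases of the class; for further cases it may hold less often.

The def2-SVP basis is too small for the bonds of oxidised sulfur. B3LYP-D3(BJ)/def2-SVP puts the electronic barriers too low: on the same geometries ωB97M-V/def2-TZVP gives 23.0 kcal/mol for the 2-pyridyl member and 23.6 kcal/mol for the methyl member.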